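The forecaster had the structures, the bonds that change, the level and the medium in front of it. It had no number from the calculation: no energy, no length, no bond order.

The step as drawn is `C/[C:1](N)=[N:6]\[N:3](C)[C:7](=O)O>>C[C:1](N)(/[N:6]=[N:3]/C)[C:7](=O)O`. In the reactant, N3 bears a methyl group, the carboxyl carbon C7 and N6, and N6 is doubly bonded to C1, which bears a methyl group and an amino group. In the product, C7 stands on C1, and N3 keeps only its methyl group and N6. So C7-C1 forms and N3-C7 breaks, C1-N6 drops to a single bond, and N3-N6 rises to a double bond. The reacting atoms C1, N6, N3 and C7 make a ring of four atoms at the transition state.

What barrier might such a shift have? The forecaster reasoned that the carbonyl on C7 would ease the shift compared with the migration of an alkyl group. It argued that the lone pair on N3 would help push C7 off. It also thought that the four-membered ring would weigh against that help, and, mistakenly, that C7 would have to become roughly trigonal-bipyramidal on the way across; with only N3, C1 and its oxygens around it, C7 would be nearer tetrahedral.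

Where should the saddle point lie? The forecaster judged that trading a conjugated amidine for an azo unit on a saturated carbon would cost energy. It concluded that the transition state would be late, close to the product in geometry. The forecaster expected C7-C1 to be fairly short there, and N3-C7 to be only moderately stretched from its resting length.

The first question is the height of the climb. Energies are given in electronic energy at ωB97M-V/def2-TZVP//B3LYP-D3(BJ)/def2-SVP in the gas phase, unless something else is named, and a barrier is counted from the minimum at the reactant end of the path. In the calculation, on the geometries optimised at B3LYP-D3(BJ)/def2-SVP, the saddle point's and those of the minima on both sides, the barrier in electronic energy above the minimum at the reactant end of the path in the gas phase comes to 69.4 kcal/mol at B3LYP-D3(BJ)/def2-SVP, 70.3 kcal/mol at M06-2X/def2-TZVP and 68.3 kcal/mol at ωB97M-V/def2-TZVP. The blind forecast of 38.0 kcal/mol for the barrier in electronic energy above the minimum at the reactant end of the path at ωB97M-V/def2-TZVP//B3LYP-D3(BJ)/def2-SVP in the gas phase was 30.3 kcal/mol too low. For the whole step, the calculation reports a reaction energy in electronic energy between the minima at the two ends of the path at ωB97M-V/def2-TZVP//B3LYP-D3(BJ)/def2-SVP in the gas phase that comes to 19.0 kcal/mol.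

Next come the two bonds at the saddle point, which has a single imaginary frequency of 642i cm-1. Of the stretching of the two forming and breaking bonds in the imaginary mode, C7-C1 makes up 82%. The optimised structure has C7-C1 at 1.92 Å at the transition state, against C7-C1 at 1.55 Å at the product end of the path. The blind forecast of 2.05 Å for C7-C1 at the transition state was 0.13 Å too long, which counts as a hit.

The bond that breaks is the other half of the question. The path carries it from N3-C7 at 1.37 Å at the reactant end of the path to N3-C7 at 1.51 Å at the transition state. The forecast of 1.95 Å for N3-C7 was 0.44 Å too long.

How is the charge placed on the atoms that part? Bond orders are Wiberg bond orders in the IAO basis and charges are IAO charges, at B3LYP-D3(BJ)/def2-SVP. On the migrating atom, the reactant has 0.55 e on C7 at the reactant end of the path and the saddle point has 0.46 e on C7 at the transition state. On the atom it leaves, the same two points have -0.10 e on N3 at the reactant end of the path and 0.06 e on N3 at the transition state.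

The last question is how far along the path the saddle point stands. Within the ring, the structure has a bond order of 0.44 for C7-C1 and a bond order of 0.83 for N3-C7. The two remaining ring bonds stand at a bond order of 1.51 for N3-N6 and a bond order of 1.15 for C1-N6. C7-C1 stands at 49% of its change in bond order, and N3-C7 stands at 29% of its change in bond order. At the transition state, C7-C1 is further along than N3-C7. The two forming and breaking bonds have made 39% of their change in bond order on average at the transition state. Along the path the bonds change in one stage. The blind forecast that the transition state would be late does not hold: the saddle point is early.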